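Let us put on the board what the forecaster could see, and what stayed hidden. It saw the two drawn structures, `CC1=[C:8]=[N:7][N:6](O)N1` going to `C/C(=[NH+]/[N-:6]O)[C:8]#[N:7]`, the list of bonds that change, and the question asked. It saw no energy, no distance and no charge from the calculation.

We read the drawing ourselves. The reactant is a ring of five atoms. C8 is drawn with two double bonds, one to the carbon that bears the methyl group and one to N7. N7 is joined to N6, and N6 bears the hydroxyl group. In the product N6-N7 breaks, the ring is open, and C8 and N7 are drawn as a cyano group, while the methyl-bearing carbon's bond to C8 becomes single and its bond to the NH nitrogen becomes double. N6 then carries a formal negative charge, and the neighbouring nitrogen a formal positive one.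

Now the forecast. The forecaster reasoned that a cumulated carbon inside a small ring would be badly bent, so the reactant should sit high in energy and be ready to open. It thought the nitrogen-nitrogen bond should be weak, since lone pairs on both nitrogens would repel each other. The forecaster argued that the cyano group would be a stable unit to arrive at. The forecaster concluded that the climb should be neither negligible nor prohibitive. The forecaster pictured the breaking bond as stretched beyond its normal length at the saddle point but still incompletely broken. The cumulene was expected to be only partly straightened there, so the transition state would lie in the middle of the path.

We turn to the calculation, geometry to begin with. The optimised starting structure has an N6-N7 distance of 1.30 Å at the reactant end of the path. At the saddle point, where the reacting atoms form a ring of five atoms, we find an N6-N7 distance of 1.64 Å at the transition state. On that length, the forecast of 1.95 Å for N6-N7 came out 0.31 Å too long. The mode that carries the molecule across has a single imaginary frequency of 450i cm-1.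

Next we ask how much of the bond is left, and one convention is needed: charges are IAO charges and bond orders are Wiberg bond orders in the IAO basis, at B3LYP-D3(BJ)/def2-SVP. The analysis shows N6-N7 with a bond order of 0.78 at the transition state and N7-C8 with a bond order of 1.97. N6-N7 stands at 44% of its change in bond order. As for where the saddle point lies on the path, the blind forecast that the transition state would be central holds: the transition state is central.

The charge on the hydroxyl-bearing nitrogen is worth a line as well: we go from a charge of 0.30 e on N6 at the reactant end of the path to a charge of 0.04 e on N6 at the transition state.

Finally the energies, and here too a convention: energies are given in electronic energy at ωB97M-V/def2-TZVP//B3LYP-D3(BJ)/def2-SVP in the gas phase, unless something else is named, and a barrier is counted from the minimum at the reactant end of the path. Across the whole step the calculation gives a reaction energy of -40.7 kcal/mol in electronic energy between the minima at the two ends of the path at ωB97M-V/def2-TZVP//B3LYP-D3(BJ)/def2-SVP in the gas phase. The climb to the saddle point comes out as a barrier of 5.8 kcal/mol in electronic energy above the minimum at the reactant end of the path at ωB97M-V/def2-TZVP//B3LYP-D3(BJ)/def2-SVP in the gas phase. The blind forecast of 20.0 kcal/mol for the barrier in electronic energy above the minimum at the reactant end of the path at ωB97M-V/def2-TZVP//B3LYP-D3(BJ)/def2-SVP in the gas phase came out 14.2 kcal/mol too high.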